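Here is the problem as it is set. We have `C[CH:3](C)[C:4](=O)[C:9](N)=[CH2:2]>>C[CH:3](C)[CH2:2][C:9](N)=[C:4]=O`, a single step with one molecule on each side. How high is the barrier, and what is the reaction energy? The convention for the answer: energies are given in electronic energy at B3LYP-D3/TZVP in the gas phase, unless something else is named, and a barrier is counted from the reactant as the data set optimised it on its own. The saddle point and the energies, at B3LYP-D3/TZVP, come from the RGD1 data set, which assigned the saddle point to this reaction with a trained classifier and reports no path followed from it at a DFT level; ours, on the data set's geometries, are the bond orders and charges, at B3LYP-D3(BJ)/def2-SVP.

We begin with the drawn structures. In the reactant `C[CH:3](C)[C:4](=O)[C:9](N)=[CH2:2]`, C3 is the carbon that bears two methyl groups, and it is bonded to the carbonyl carbon C4. C4 is bonded to C9, which bears the amino group and is doubly bonded to the methylene carbon C2. In the product `C[CH:3](C)[CH2:2][C:9](N)=[C:4]=O`, C3 sits on C2, and C4 has only C9 and its oxygen as neighbours. So C3-C4 breaks and C3-C2 forms. Between the two pictures C9-C2 drops to a single bond and C4-C9 rises to a double bond. The four reacting atoms, C3, C4, C9 and C2, close a ring of four at the saddle point.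

What kind of transition state would one draw for that, with no computer at hand? The forecaster pictured C3 as something like a radical kept weakly between C4 and C2. It reasoned that a saturated carbon shifting on one side with retention is unfavourable by orbital symmetry, and that a secondary carbon could not easily invert to escape this. The forecaster thought the branching at C3 would help somewhat, and that the amino group would help delocalise the remaining fragment, though the latter is probably mistaken, as that group sits on C9, the middle carbon of an allyl-like radical whose unpaired electron lies mainly on the ends. It judged that neither would remove the cost of breaking a carbon-carbon sigma bond with scant bonding in return, so the barrier was expected to be very high. Both partial bonds should then be long and close to equal, with the breaking one expected to be slightly the longer.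

Now the geometry. For the four-membered ring the calculation gives 2.26 Å for C3-C2 and 2.24 Å for C3-C4 at the transition state. On the forming bond: the forecast of 2.15 Å for C3-C2 came out 0.11 Å too short, which counts as a hit. On the breaking bond: the forecast of 2.20 Å for C3-C4 came out 0.04 Å too short, which counts as a hit.

How much bonding is there at those distances? For the meaning of the words we use next: the charges are IAO charges and the bond orders are of Wiberg's kind, in the IAO basis, at B3LYP-D3(BJ)/def2-SVP on the data set's geometries. The calculation gives C3-C2 with a bond order of 0.42 at the transition state and C3-C4 with a bond order of 0.36. The backbone of the ring shows C4-C9 with a bond order of 1.35 and C9-C2 with a bond order of 1.29. On how far each of the two sigma bonds has come: C3-C2 has made 43% of its change in bond order, and C3-C4 has made 63% of its change in bond order. On where that places the saddle point: the transition state is central.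

How is the charge spread over the ring? The calculation puts -0.16 e on C3 at the transition state, 0.30 e on C4 and -0.22 e on C2.

That brings us to the height. For this four-centred shift the calculation gives a barrier of 88.0 kcal/mol in electronic energy at B3LYP-D3/TZVP in the gas phase (above the reactant as the data set optimised it on its own). On the barrier: the blind forecast of 52.0 kcal/mol for the barrier in electronic energy at B3LYP-D3/TZVP in the gas phase (above the reactant as the data set optimised it on its own) came out 36.0 kcal/mol too low.

The second thing asked is where the product stands. The calculation gives a 16.4 kcal/mol reaction energy in electronic energy at B3LYP-D3/TZVP in the gas phase (between the molecules of the two sides, each as the data set optimised it on its own). For the way back we write down a reverse barrier of 71.6 kcal/mol in electronic energy at B3LYP-D3/TZVP in the gas phase (above the product as the data set optimised it on its own).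

In short: a barrier of 88.0 kcal/mol in electronic energy at B3LYP-D3/TZVP in the gas phase (above the reactant as the data set optimised it on its own); a reaction energy of 16.4 kcal/mol in electronic energy at B3LYP-D3/TZVP in the gas phase (between the molecules of the two sides, each as the data set optimised it on its own).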